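What sits on and next to the reacting atoms, as drawn? `COC(OC)[C@H](C)[c:6]1[n:4][s:1][c:5](=O)[o:7]1>>COC(OC)[C@H](C)[C:6]#[N+:4][S-:1].O=[C:5]=[O:7]` The left side holds a five-membered ring of C6, N4, S1, C5 and O7. C5 carries a carbonyl oxygen. C6 carries the side chain: a stereocentre with a methyl group and a carbon bearing two methoxy groups. On the right, C5 and O7 have departed with that carbonyl oxygen as carbon dioxide. The side chain now ends in a row of C6, N4 and S1, with C6-N4 drawn as a triple bond, a formal positive charge on N4 and a formal negative charge on S1. Two bonds must break: C6-O7 and S1-C5. C5-O7 gains double-bond character. The step drawn here, read from left to right, is a loss of carbon dioxide from a 1,3,4-oxathiazol-2-one to a nitrile sulfide.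

What has to be known here? How high is the saddle point between these two sides, how far apart do the sides lie, and how much do those numbers depend on the level? The saddle point and the minima on both sides were optimised at B3LYP-D3(BJ)/def2-SVP in the gas phase, and every other level here is a single point on those geometries. Energies are given in electronic energy at B3LYP-D3(BJ)/def2-SVP in the gas phase, unless something else is named, and a barrier is counted from the reactant at its lowest located minimum. How high, then, at the geometry's own level? The calculation finds a 31.0 kcal/mol barrier in electronic energy above the reactant at its lowest located minimum at B3LYP-D3(BJ)/def2-SVP in the gas phase. Beside it stands a 15.2 kcal/mol reaction energy in electronic energy between the separate, relaxed molecules of the two sides at B3LYP-D3(BJ)/def2-SVP in the gas phase.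

Is one level enough to go on? Each of the others has to be asked in turn, starting with the one that keeps the basis set and drops the suffix from the name. Its single points yield a 31.3 kcal/mol barrier in electronic energy above the reactant at its lowest located minimum at B3LYP/def2-SVP//B3LYP-D3(BJ)/def2-SVP in the gas phase. Beside it stands a 9.9 kcal/mol reaction energy in electronic energy between the separate, relaxed molecules of the two sides at B3LYP/def2-SVP//B3LYP-D3(BJ)/def2-SVP in the gas phase. In electronic energy in the gas phase, the change from B3LYP-D3(BJ)/def2-SVP to B3LYP/def2-SVP//B3LYP-D3(BJ)/def2-SVP moves the barrier, counted from the reactant at its lowest located minimum, by 0.3 kcal/mol, which counts as about the same.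

And if the name stays and the basis set changes? Here the barrier comes out as a 30.3 kcal/mol barrier in electronic energy above the reactant at its lowest located minimum at B3LYP-D3(BJ)/def2-TZVP//B3LYP-D3(BJ)/def2-SVP in the gas phase. The two sides are separated by a 12.1 kcal/mol reaction energy in electronic energy between the separate, relaxed molecules of the two sides at B3LYP-D3(BJ)/def2-TZVP//B3LYP-D3(BJ)/def2-SVP in the gas phase. In electronic energy in the gas phase, the change from B3LYP-D3(BJ)/def2-SVP to B3LYP-D3(BJ)/def2-TZVP//B3LYP-D3(BJ)/def2-SVP moves the barrier, counted from the reactant at its lowest located minimum, by 0.7 kcal/mol, which counts as about the same.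

What of a different functional, taken with two basis sets? The first of these levels brings a 34.1 kcal/mol barrier in electronic energy above the reactant at its lowest located minimum at M06-2X/6-311+G(d,p)//B3LYP-D3(BJ)/def2-SVP in the gas phase. Next to it comes a 15.4 kcal/mol reaction energy in electronic energy between the separate, relaxed molecules of the two sides at M06-2X/6-311+G(d,p)//B3LYP-D3(BJ)/def2-SVP in the gas phase. In electronic energy in the gas phase, the change from B3LYP-D3(BJ)/def2-SVP to M06-2X/6-311+G(d,p)//B3LYP-D3(BJ)/def2-SVP raises the barrier, counted from the reactant at its lowest located minimum, by 3.1 kcal/mol. The second brings a 36.4 kcal/mol barrier in electronic energy above the reactant at its lowest located minimum at M06-2X/def2-TZVP//B3LYP-D3(BJ)/def2-SVP in the gas phase. Next to it comes a 17.0 kcal/mol reaction energy in electronic energy between the separate, relaxed molecules of the two sides at M06-2X/def2-TZVP//B3LYP-D3(BJ)/def2-SVP in the gas phase. In electronic energy in the gas phase, the change from B3LYP-D3(BJ)/def2-SVP to M06-2X/def2-TZVP//B3LYP-D3(BJ)/def2-SVP raises the barrier, counted from the reactant at its lowest located minimum, by 5.4 kcal/mol.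

One level remains, and it returns to the basis set of the geometry. What does it say? Its barrier is a 36.8 kcal/mol barrier in electronic energy above the reactant at its lowest located minimum at ωB97X-D/def2-SVP//B3LYP-D3(BJ)/def2-SVP in the gas phase. Its two sides stand at an 18.5 kcal/mol reaction energy in electronic energy between the separate, relaxed molecules of the two sides at ωB97X-D/def2-SVP//B3LYP-D3(BJ)/def2-SVP in the gas phase. In electronic energy in the gas phase, the change from B3LYP-D3(BJ)/def2-SVP to ωB97X-D/def2-SVP//B3LYP-D3(BJ)/def2-SVP raises the barrier, counted from the reactant at its lowest located minimum, by 5.8 kcal/mol.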